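The bonds to be made in `O=[C:4]=[CH2:2].CC(C)(C(F)(F)F)[C:7]#[CH:3]>>CC(C)(C(F)(F)F)[C:7]1=[CH:3][C:4](=O)[CH2:2]1` are C2-C7 and C4-C3, and the bonds that give up one bond each are C2-C4 and C3-C7. As drawn, from left to right, this step is a [2+2] cycloaddition of a ketene with an alkyne to a cyclobutenone. On the left stands the ketene `[CH2:2]=[C:4]=O`. Its methylene end is C2, which carries two hydrogens, and its central carbon is C4, which carries the oxygen through a carbon-oxygen double bond. Beside it stands the terminal alkyne `[CH:3]#[C:7]C(C)(C)C(F)(F)F`. Its C3 carries one hydrogen, and its C7 carries a quaternary carbon that bears two methyl groups and a trifluoromethyl group. On the right stands one molecule, `CC(C)([C:7]1=[CH:3][C:4](=O)[CH2:2]1)C(F)(F)F`, with a four-membered ring of four carbons. All atoms of the two reactants reappear in it. The drawing pairs the ends of the two molecules in one of the two possible ways. The new bond C2-C7 joins the methylene end of the ketene to the alkyne carbon with the quaternary substituent. The new bond C4-C3 joins the central carbon of the ketene to the alkyne carbon with the hydrogen. C2-C4, a double bond in the ketene, drops to a single bond. C3-C7, a triple bond in the alkyne, drops to a double bond, and this double bond is part of the ring. The class is one in which two molecules become one; geometries, harmonic frequencies and energies are all computed at B3LYP-D3(BJ)/def2-SVP in the gas phase; for both reaction energies the reactant side's energy is taken off the product side's: a difference between the separate, relaxed molecules of the two sides. For this step the calculation gives a reaction energy of -43.5 kcal/mol in electronic energy and of -38.3 kcal/mol with zero-point energy: its correction is +5.2 kcal/mol. Every vibration keeps some energy even at absolute zero, its zero-point energy; one molecule made from two has more vibrations than the two had together. For the 22,029 computed steps of whatever class in which two molecules become one, the largest with 28 non-hydrogen atoms, the correction has a median of +4.5 kcal/mol, and four in five lie between +3.4 kcal/mol and +5.6 kcal/mol; a step of an unknown class can go by this: add 4.5 kcal/mol to its electronic reaction energy, give or take 1.1 kcal/mol. That count is mostly of cycloadditions, though, and a whole class of any kind can lie outside its margin. For the 76 steps counted in this class alone the correction has a median of +4.0 kcal/mol and spans +3.5 kcal/mol to +5.2 kcal/mol in four cases of five; this step's own correction lies at the upper end of that range. With the class known, add 4.0 kcal/mol to a further step's electronic reaction energy to get the one with zero-point energy, with a margin of 1.2 kcal/mol, that range's farthest reach from its median; the margins told here describe the correction's spread, not the reaction energy's accuracy. On this step, by the count of molecules alone, -43.5 kcal/mol plus 4.5 kcal/mol gives -39.0 kcal/mol, 0.7 kcal/mol from the computed -38.3 kcal/mol: inside the count's margin of 1.1 kcal/mol. The class's rule yields -43.5 kcal/mol plus 4.0 kcal/mol, that is -39.5 kcal/mol, and leaves 1.2 kcal/mol to the computed -38.3 kcal/mol: inside the class's margin of 1.2 kcal/mol; of the two the rule by the count of molecules lands nearer.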